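`C[C:8](N)([C:1](=O)O)[CH2:2][O:7]N`

A quaternary carbon, C8, and a methylene carbon, C2, stand next to each other in the step as drawn: `C[C:8](N)([C:1](=O)O)[CH2:2][O:7]N>>C[C:8](N)([O:7]N)[CH2:2][C:1](=O)O`. The bonds that change in this step: a carbon-carbon bond forms, a carbon-oxygen bond forms, a carbon-carbon bond breaks and a carbon-oxygen bond breaks; the members of its class, steps that start from one molecule, drawn from two public data sets and recomputed here, share this pattern. The class takes in which changing bonds share an atom and leaves out all else in a structure; in size the members go up to 10 non-hydrogen atoms.

What is the reactant? It is an alpha-amino acid with a branched skeleton. C8 bears a methyl group, an amino group, the methylene carbon C2 and the carboxylic acid carbon C1, and it carries no hydrogen. C1 bears a carbonyl oxygen and a hydroxyl oxygen.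

What sits on the methylene carbon? C2 bears two hydrogens and the oxygen O7. O7 carries an amino group of its own, so the chain ends in an aminooxy group, with O7 as the atom bonded to carbon.

Which bonds change at each carbon? At C8, C8-C1 breaks and C8-O7 forms. At C2, C2-O7 breaks and C2-C1 forms. All four changes belong to the same step, with no intermediate drawn between the two structures.

Which atoms make up the ring at the saddle point? C1, C2, O7 and C8 form a ring of four atoms there.

What is new in the product? It is a beta-amino acid with the new bonds C2-C1 and C8-O7. C2 now bears the carboxylic acid group, and C8 now bears the aminooxy group beside its amino group and its methyl group.

One level throughout, B3LYP-D3(BJ)/def2-SVP, geometries and harmonic frequencies included; 298.15 K, an ideal gas at 1 atm; in this class one molecule passes through the saddle point; each barrier is taken from the minimum at the reactant end of the path. Zero-point energy, thermal enthalpy and entropy all change on the way up; the first two changes, and minus the temperature times the third, make the electronic barrier a free energy of activation. -4.4 kcal/mol: that is the correction of this step, whose barrier is 74.6 kcal/mol in electronic energy and 70.2 kcal/mol in free energy. A lone molecule gives up neither its translation nor much of its rotation on the way up, so the entropy term stays small: -1.0 kcal/mol.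

Counted over 92 of the class's steps, the correction has a median of -4.9 kcal/mol; the middle four fifths reach from -6.5 kcal/mol to -2.4 kcal/mol; the step told here lies inside that range. A margin of 2.5 kcal/mol around the electronic barrier less 4.9 kcal/mol took in at least four in five of these steps: keep it for a further step. What the median correction gives here, 69.7 kcal/mol, misses the computed 70.2 kcal/mol by 0.5 kcal/mol: inside the margin.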